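Two bonds have to be made in `CC[C:7]#[N+:5][O-:8].CC(=O)[C:2](C)=[CH2:1]>>CC[C:7]1=[N:5][O:8][C@@:2](C)(C(C)=O)[CH2:1]1`: C7-C1 and O8-C2. The drawing shows none that has to be broken outright. C7, which carries an ethyl group, becomes bonded to C1, the methylene end of the alkene, and O8 becomes bonded to C2. C1-C2 drops to a single bond, and a ring of five atoms closes through C7, N5, O8, C2 and C1.

The second reaction, `CC[C:7]#[N+:5][O-:8].CCO[C:2](C)=[CH2:1]>>CCO[C@@:2]1(C)[O:8][N:5]=[C:7](CC)[CH2:1]1`, uses the same partner `CCC#[N+][O-]` and makes the same two bonds. One group on C2 differs: the acetyl group of `[CH2:1]=[C:2](C)C(C)=O` gives way to the ethoxy group of `[CH2:1]=[C:2](C)OCC`. C2 keeps its methyl group in both. The varied group therefore sits directly on an atom that gains a bond, and C1 is the atom next to it. What does this exchange do to the barrier? Which of the new bonds responds at the transition state? Does the end of the step change?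

How high is the barrier in each case? Unless something else is named, barriers are counted from the separated molecules and given in electronic energy, in the gas phase, at ωB97M-V/def2-TZVP//B3LYP-D3(BJ)/def2-SVP. From the acetyl member to the ethoxy member the barrier in electronic energy above the separated molecules at ωB97M-V/def2-TZVP//B3LYP-D3(BJ)/def2-SVP in the gas phase goes up by 4.9 kcal/mol, from 10.3 kcal/mol to 15.2 kcal/mol. A second pair of barriers comes from the method that gave the geometries: the barrier in electronic energy above the separated molecules at B3LYP-D3(BJ)/def2-SVP in the gas phase for the acetyl member, 5.1 kcal/mol, is lower than that for the ethoxy member, 9.7 kcal/mol.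

What happens at the atom that carries the varied group? At the transition state of the acetyl member the carbonyl group on C2 is s-cis, its oxygen on the same side of its bond to C2 as the double bond C1-C2. The bond to ask about now is O8-C2, the one that ends on the substituted carbon. O8-C2 at the transition state of the acetyl member, 2.46 Å, is shorter than that bond at the transition state of the ethoxy member, 2.61 Å.

What of the bond at the other end of the forming ring? C1 carries its two hydrogens in both members, and the bond to ask about there is C7-C1. C7-C1 at the transition state of the acetyl member, 2.16 Å, is shorter than that bond at the transition state of the ethoxy member, 2.20 Å.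

Lengths are one measure, and bond orders are another. The bond orders are of Wiberg's kind, in the IAO basis, at B3LYP-D3(BJ)/def2-SVP. How far have the two new bonds come at the transition state by that measure? The two members are about the same in the share of its change in bond order that C7-C1 has made and the share of its change in bond order that O8-C2 has made, all at the transition state. And where does the saddle point stand on the path? The transition state is early in both members.

Where does the step end? Both reactions close the same ring, with C7 and N5 joined by a double bond and O8 joined to C2. The reaction energy in electronic energy between the separate, relaxed molecules of the two sides at ωB97M-V/def2-TZVP//B3LYP-D3(BJ)/def2-SVP in the gas phase for the ethoxy member, -51.9 kcal/mol, is lower than that for the acetyl member, -50.4 kcal/mol.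

Does the barrier go along with the O8-C2 distance at the transition state in this pair?

In this pair the lower barrier in electronic energy above the separated molecules at ωB97M-V/def2-TZVP//B3LYP-D3(BJ)/def2-SVP in the gas phase goes with the shorter O8-C2 distance at the transition state.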